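The forecaster could see the structures and the bonds that change, along with the level and the medium, and it could see no number of the calculation. So its view of this step began with a drawing and nothing else: `CC(=O)c1ccc([C:7](=[O:3])[CH:4]=[C:5]=[O:2])cc1.FC(F)(F)[CH:1]=[O:6]>>CC(=O)c1ccc([C:7]2=[CH:4][C:5](=[O:2])[O:6][C@@H:1](C(F)(F)F)[O:3]2)cc1`. As drawn, from left to right, this step is a [4+2] cycloaddition of an alpha-oxoketene with a carbonyl compound to a 1,3-dioxin-4-one. Partner A is `CC(=O)c1ccc([C:7](=[O:3])[CH:4]=[C:5]=[O:2])cc1`, which bears O2, O3, C4, C5 and C7, and partner B is `[O:6]=[CH:1]C(F)(F)F`, which bears C1 and O6.

What can anyone read off that drawing? Two bonds form, O3-C1 and C5-O6. C7-C4 rises to a double bond, while O3-C7, C4-C5 and C1-O6 each drop to a single bond. The product is drawn with a six-membered ring, and the trifluoromethyl group stays on the carbon that came from the aldehyde. What the drawing leaves open is plain enough: how high the barrier stands, how long each new bond is at the transition state, and where that transition state lies on the path.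

The forecaster reasoned that the central ketene carbon C5 would be strongly electrophilic and that the aldehyde oxygen O6 would be a good nucleophile toward it. It expected C5-O6 to build first and to become fairly short at the transition state. The forecaster judged that O3-C1 would be the weaker interaction and would stay long at that point. It thought the trifluoromethyl group would help this bond by making C1 more electrophilic, but it still expected the bond to trail. The forecaster inferred that the acetylphenyl group would pull electron density from partner A and would make C5 more electrophilic. It argued that the in-plane orbitals on the ketene would let the addition go forward easily. It concluded that the barrier should be low. The transition state should sit early on the path.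

Each of those claims needs a number, and the first thing to establish is that a saddle point connects the two sides at all. The optimised structure has a single imaginary frequency of 155i cm-1, and the path has a single stage.

Before any energy can mean something, its terms have to be fixed: barriers are counted from the separated molecules; unless something else is named they are given in electronic energy, in the gas phase, at ωB97M-V/def2-TZVP//B3LYP-D3(BJ)/def2-SVP. How high, then, is the climb? The calculation gives a barrier of 2.3 kcal/mol in electronic energy above the separated molecules at ωB97M-V/def2-TZVP//B3LYP-D3(BJ)/def2-SVP in the gas phase. The blind forecast of 8.0 kcal/mol for the barrier in electronic energy above the separated molecules at ωB97M-V/def2-TZVP//B3LYP-D3(BJ)/def2-SVP in the gas phase lies 5.7 kcal/mol over the calculated value. And what lies at the far end of the step? Here the figure is a reaction energy of -34.0 kcal/mol in electronic energy between the separate, relaxed molecules of the two sides at ωB97M-V/def2-TZVP//B3LYP-D3(BJ)/def2-SVP in the gas phase.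

Now the geometry of the saddle point, one contact at a time. The acyl oxygen and the aldehyde carbon stand at an O3-C1 distance of 2.06 Å at the transition state. The forecast of 2.30 Å for O3-C1 is 0.24 Å longer than the calculated value. The ketene carbon and the aldehyde oxygen come next, with a C5-O6 distance of 2.17 Å. The forecast of 1.80 Å for C5-O6 is 0.37 Å shorter than the calculated value. For scale, the path ends with an O3-C1 distance of 1.41 Å at the product end of the path and a C5-O6 distance of 1.39 Å.

Distances alone leave a question open: what do they cost? Bending the two molecules into their saddle-point shapes has a price, and the electronic distortion energy of partner B at B3LYP-D3(BJ)/def2-SVP in the gas phase, 3.3 kcal/mol, is smaller than that of partner A, 9.6 kcal/mol. Against that price stands an electronic interaction energy of -16.4 kcal/mol between the two distorted partners at the transition state at B3LYP-D3(BJ)/def2-SVP in the gas phase.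

A sceptic next asks for bond orders and charges, and these terms need fixing: the bond orders are of Wiberg's kind, in the IAO basis and the charges are IAO charges, at B3LYP-D3(BJ)/def2-SVP. Which way does charge travel between the molecules? Partner A has given up 0.07 e of charge at the transition state, and partner B has taken up 0.07 e of charge at the transition state. The frontier orbitals can be set beside that flow: the gap from the HOMO of partner B to the LUMO of partner A at B3LYP-D3(BJ)/def2-SVP, 5.8 eV, is larger than the gap from the HOMO of partner A to the LUMO of partner B at B3LYP-D3(BJ)/def2-SVP, 5.0 eV.

What of the new bonds themselves? The bond order of O3-C1 at the transition state, 0.23, is larger than that of C5-O6, 0.16. The forecast that C5-O6 would build first and that O3-C1 would trail does not hold. Inside partner A the saddle point has a bond order of 1.19 for C7-C4 at the transition state, a bond order of 1.58 for O3-C7 and a bond order of 1.47 for C4-C5. How far have the two new contacts travelled from their starting point? O3-C1 has made 21% of its change in bond order at the transition state, and C5-O6 has made 16% of its change in bond order. The two forming bonds have made 19% of their change in bond order on average. Do they move as a pair along the path? Along the path O3-C1 and C5-O6 change together, with a synchronicity of 0.85 at the transition state.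

One question remains: where on the path does the saddle point stand? The blind forecast that the transition state would be early holds: the transition state is early.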